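`C[CH:8]=[CH2:3].C[C:2](N)=[O:6]`

The bonds change within a ring of four atoms, C2, O6, C8 and C3. Two of these atoms come from each partner. The alkene `C=CC`, labelled `C[CH:8]=[CH2:3]`, brings the methyl-bearing carbon C8 and the methylene end C3, joined by a double bond. The amide `CC(N)=O`, labelled `C[C:2](N)=[O:6]`, brings the carbonyl carbon C2, which carries a methyl and an amino group, and the carbonyl oxygen O6. In the product `C[C:2]1(N)[O:6][CH:8](C)[CH2:3]1` the four atoms make up a saturated four-membered ring with one oxygen in it.

Reading the drawn structures gives the list of changes. C2-C3 forms, joining the carbonyl carbon to the methylene end. O6-C8 forms, joining the oxygen to the substituted alkene carbon. C8-C3 drops to a single bond, and C2-O6 drops to a single bond as well. Two bonds form and none breaks outright, so every atom of the ring keeps its old neighbour and takes on a new one.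

Several things stay open in the drawing. How high is the barrier? Where on the path does the transition state lie? Do the two new bonds close in a single passage, and how do they stand relative to each other at the top?

Some conventions come before the numbers: bond orders are Wiberg bond orders in the IAO basis, and what follows is electronic energy at B3LYP-D3(BJ)/def2-SVP in the gas phase wherever nothing else is named, with each barrier counted from the complex of the two partners.

The place to begin is the reactant end of the path, with attention on the two contacts across the ring, carbon to carbon and oxygen to carbon. The calculation finds that at 2% of the stretch of the path in which the bonds change the electronic energy at B3LYP-D3(BJ)/def2-SVP in the gas phase is 40.9 kcal/mol above the complex of the two partners, with C2-C3 at 2.34 Å (bond order 0.03), O6-C8 at 2.07 Å (0.07).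

As for the course of the path, the path runs in one stage. The next thing to locate is the top of the profile: the transition state comes at 36% of the stretch of the path in which the bonds change, and judged by how far the bond changes have come, the transition state is early. On the two new bonds at that point, O6-C8 and C2-C3 are about equally far along at the transition state. The midpoints of the two bond changes can be located as well: C2-C3 is half changed at 43% of the stretch of the path in which the bonds change, and O6-C8 is half changed at 41% of that stretch.

Beyond the top, the same two distances and their bond orders are again the quantities to read. On the product side of the saddle point, at 48% of the stretch of the path in which the bonds change the electronic energy at B3LYP-D3(BJ)/def2-SVP in the gas phase is 58.2 kcal/mol above the complex of the two partners, with C2-C3 at 2.04 Å (bond order 0.55), O6-C8 at 1.81 Å (0.59).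

What remains is the height of the top itself. The optimised saddle point corresponds to a barrier of 61.5 kcal/mol in electronic energy above the complex of the two partners at B3LYP-D3(BJ)/def2-SVP in the gas phase. A single-point energy on the same geometries yields a barrier of 62.3 kcal/mol in electronic energy above the complex of the two partners at ωB97M-V/def2-TZVP//B3LYP-D3(BJ)/def2-SVP in the gas phase.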